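What can be said about the barrier of this rearrangement while nothing is yet computed for the molecule itself? The drawings come before that question, and they have to be read with care.

Which atoms are at work? The reactant is `[H]/N=[C:8](N)\[N+:6](=[N:2]/[H])[NH-:7]`. Carbon C8 carries an imino nitrogen and an amino nitrogen, and its third bond goes to N6. N6 bears the positive formal charge; it is double-bonded to N2, which holds one hydrogen, and single-bonded to N7, which holds one hydrogen and the negative formal charge.

What has become of them in the product? It is `[H]/N=[C:8](/N)[NH:7]/[N:6]=[N:2]/[H]`. Here C8 is bonded to N7, and N7 stands between C8 and N6. The formal charges are gone. So the carbon has moved from one nitrogen to its neighbour: N7-C8 forms and C8-N6 breaks, within one molecule. The chain of three nitrogens stays intact.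

How high is the climb for such a shift, and where does the path end? For the energies, what follows is electronic energy at ωB97M-V/def2-TZVP on geometries from B3LYP-D3(BJ)/def2-SVP in the gas phase wherever nothing else is named, with each barrier counted from the minimum at the reactant end of the path. For this molecule the calculation finds a barrier of 43.3 kcal/mol in electronic energy above the minimum at the reactant end of the path at ωB97M-V/def2-TZVP//B3LYP-D3(BJ)/def2-SVP in the gas phase. Across the whole step it comes to a reaction energy of -25.8 kcal/mol in electronic energy between the minima at the two ends of the path at ωB97M-V/def2-TZVP//B3LYP-D3(BJ)/def2-SVP in the gas phase.

Now back to the opening question. Which related reactions can be consulted, and what joins them?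

What makes these reactions one class: N7-C8 forms, C8-N6 breaks, and N6-N2 changes its bond order; one reactant molecule; the RGD1 data set, computed anew at B3LYP-D3(BJ)/def2-SVP. Nothing else is shared by rule. The numbers of the class are counted over 38 of the reactions of this class from the RGD1 data set that we have computed anew, each with a path of our own that joins its two ends.

Where do their barriers lie? The anchor is a median barrier of the class of 57.8 kcal/mol in electronic energy above the minimum at the reactant end of the path. How wide is the spread around it? At one end stands a 10th-percentile barrier of the class of 24.8 kcal/mol. At the other end stands a 90th-percentile barrier of the class of 72.7 kcal/mol.

What does this collection say about the present molecule when the molecule itself is left aside? In the comparison, the class card's estimate of 58.4 kcal/mol for the barrier in electronic energy above the minimum at the reactant end of the path at ωB97M-V/def2-TZVP//B3LYP-D3(BJ)/def2-SVP in the gas phase, made without this reaction, came out 15.1 kcal/mol too high. How reliable is this way of estimating over the collection? The count over its members yields a mean absolute error of 16.0 kcal/mol for the card's own estimate of the barrier in electronic energy (the median of the other members), each member left out in turn.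

The same approach can be put to the geometry of the saddle point. How stretched is the breaking bond among the related transition states? They show a median C8-N6 length of 1.75 Å at the transition states of the class and a 10th-percentile C8-N6 length of 1.58 Å. For the forming bond they show a 90th-percentile N7-C8 length of 2.02 Å.

What do the estimates for this molecule look like beside its own saddle point? For the forming bond, the class card's estimate of 1.72 Å for N7-C8 at the transition state, made without this reaction, came out 0.37 Å too short. For the breaking bond, the class card's estimate of 1.74 Å for C8-N6 at the transition state, made without this reaction, came out 0.24 Å too short. The optimised saddle point has lengths of 2.09 Å for N7-C8 and 1.98 Å for C8-N6 at the transition state.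

Which of the two bonds has changed further there? On the measure used, by bond order is meant the Wiberg bond order in the IAO basis, at B3LYP-D3(BJ)/def2-SVP. By that measure, at the transition state, C8-N6 is further along than N7-C8. As to its place along the path, the transition state is central.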